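`C[N+:8]([B-:3](F)(F)[CH2:1][C:5](c1cccc(C#N)c1)=[CH2:2])=[CH2:7]>>C[N:8]([B:3](F)F)[CH2:7][CH2:2][C:5](c1cccc(C#N)c1)=[CH2:1]`

`CC(C)[C:5](=[CH2:2])[CH2:1][B-:3](F)(F)[N+:8](C)=[CH2:7]>>CC(C)[C:5]([CH2:2][CH2:7][N:8](C)[B:3](F)F)=[CH2:1]`

The two reactions drawn here belong to one class: read from left to right, each is a transfer of the allyl group from boron to the imine carbon within the adduct of an allylborane with an imine, over a ring of six, giving an aminoborane.

One thing differs between these two structures: the group on C5 is a 3-cyanophenyl group in the 3-cyanophenyl member and an isopropyl group in the isopropyl member. The 3-cyanophenyl group is a benzene ring with a cyano group on it, joined to C5 through a ring carbon. The isopropyl group is a carbon carrying two methyl groups, joined to C5 through that carbon. Everything else in the two starting molecules is drawn alike. Boron B3 carries two fluorines, the allyl carbon C1 and the imine nitrogen N8, and it bears the formal negative charge. N8 bears the formal positive charge; it carries a methyl group and is double-bonded to the methylene carbon C7. From C1 the chain runs to C5, which is double-bonded to the methylene end C2.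

The same bonds change in both reactions. C2-C7 forms and C1-B3 breaks. C5-C1 rises to a double bond, C2-C5 drops to a single bond, and N8-C7 drops to a single bond as well. The changed group sits on C5, the middle atom of the allyl unit. C5 keeps its three neighbours, and it stands next to both C2, which gains a bond, and C1, which loses one. Each product is a neutral aminoborane: N8 keeps its methyl group, holds B3 with its two fluorines, and carries a chain running from C7 through C2 to C5, where the group stands beside the methylene end C1.

The numbers compared are electronic energies in the gas phase; two barriers that lie 1.0 kcal/mol or less apart count as too close to call; the energies at both levels rest on the geometries optimised at B3LYP-D3(BJ)/def2-SVP; the zero of both barriers is the reactant at its lowest located minimum.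

At M06-2X/def2-TZVP the barrier is 8.0 kcal/mol for the 3-cyanophenyl member and 6.1 kcal/mol for the isopropyl member: the two lie 1.9 kcal/mol apart, and the isopropyl member has the lower barrier.

For the 3-cyanophenyl member the barrier at ωB97M-V/def2-TZVP is 8.9 kcal/mol, for the isopropyl member it is 6.6 kcal/mol; between the two lies a gap of 2.3 kcal/mol, the isopropyl member being the lower.

Set against M06-2X/def2-TZVP, ωB97M-V/def2-TZVP moves the 3-cyanophenyl member's barrier by +0.9 kcal/mol and the isopropyl member's by +0.5 kcal/mol; with its sign, as the isopropyl member's barrier less the 3-cyanophenyl member's, the gap reads -1.9 kcal/mol and then -2.3 kcal/mol: a move of 0.4 kcal/mol.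

Among 182 counted pairs that 134 reactions of the class form, by size, the median move is 0.9 kcal/mol for a barrier and 0.2 kcal/mol for a gap, and eight gaps of ten move by 0.4 kcal/mol or less; of the 130 pairs with a called gap at M06-2X/def2-TZVP the order is the same at ωB97M-V/def2-TZVP for 127, the other way round for none and too close to call for 3; this pair is among those counted.

With a further pair of the class in view, the gap at ωB97M-V/def2-TZVP is estimated as the gap at M06-2X/def2-TZVP, plus or minus 0.4 kcal/mol in eight cases of ten; against a gap's 0.2 kcal/mol, a barrier's own median move is 0.9 kcal/mol: twice as much or more; the 0.4 kcal/mol comes from the spread of the gaps' moves and says nothing of the error of either level.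

This pair's gap moves by 0.4 kcal/mol, within the allowance of 0.4 kcal/mol; the isopropyl member has the lower barrier at M06-2X/def2-TZVP and at ωB97M-V/def2-TZVP alike: the order holds.

How often such an estimate holds was counted on some computed cases of the class; for further cases it may hold less often.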